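What has to happen for `C[C:6](C)=[O+:5][O-:9]>>C[C:6]1(C)[O:5][O:9]1` to go, and how high is its barrier?

Start with the bonds. C6-O9 forms, and C6-O5 drops to a single bond. That is the whole list of changes: as drawn, no bond breaks outright. Let us go through the drawing slowly, atom by atom.

On the left, C6 carries two methyl groups and a double bond to O5, and O5 carries a single bond to O9. The three atoms form an open chain, with C6 at one end and O9 at the other. O5 bears a formal plus charge and O9 a formal minus charge. The two charges cancel, and the molecule as a whole is neutral.

On the right, the same atoms make a three-membered ring of C6, O5 and O9, and neither oxygen bears a formal charge. C6 now has four neighbours: the two methyl carbons and both oxygens. The methyl groups stay on C6 on both sides, and the oxygen-oxygen bond is drawn single on both sides. Nothing enters or leaves, so the reaction is an isomerisation: one molecule closes on itself, and no second molecule takes part.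

The electron bookkeeping is short as well. A lone pair on O9 becomes the new bond to C6, and the other pair of the double bond moves onto O5, which cancels the plus charge there. Both formal charges are gone on the right.

The height of the barrier is a question for the calculation.

No structure was relaxed in a solvent: each number there rests on single points at the gas-phase geometries and is set against the gas phase; energies are electronic, at B3LYP-D3(BJ)/def2-SVP, the barrier counted from the minimum at the reactant end of the path; 0.5 kcal/mol or less counts as about the same.

For this ring closure the calculation finds a barrier of 23.7 kcal/mol in the gas phase.

The saddle point lies on the path between the open chain and the ring as drawn.

In the conductor-like model acetonitrile lowers the barrier by 0.2 kcal/mol and toluene lowers it by 0.2 kcal/mol: both count as about the same as in the gas phase.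

In SMD acetonitrile lowers the barrier by 0.4 kcal/mol and toluene lowers it by 0.3 kcal/mol: both count as about the same as in the gas phase.

Which of the two continuum models is used, the conductor-like one or SMD, moves the barrier by no more than 0.5 kcal/mol for either solvent.

In the drawn reactant, O9 and C6 are joined only through O5.

Charges are IAO charges.

The labelled atoms are, as drawn, the carbon C6 that bears the two methyl groups and the two oxygens O5 and O9; at them C6-O9 forms and C6-O5 drops to a single bond.

Signs aside, the labelled atoms bear 0.23 e more charge at the transition state than at the reactant end of the path.

In every 100 steps computed alike whose labelled atoms bear over 0.10 e more charge, signs aside, at the transition state, acetonitrile in the conductor-like model lowers the barrier in 62, raises it in 17 and leaves it about the same in 21: this step belongs to the 21 with about the same barrier; in SMD acetonitrile leaves this step's barrier about the same.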